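A: The forecaster saw the structures, the bonds that change, the level, the medium and what was asked. It saw no number from the calculation. The reaction as drawn is `[C@@H:3](c1cccc(c1)O)([O:9][C:5](C)=[O:1])[CH2:8]C(CCCc1ccc(cc1)O)=O>>[OH:1][C:5](=[O:9])C.[CH:8](/C(=O)CCCc1ccc(O)cc1)=[CH:3]\c1cc(O)ccc1`.

B: What can be read off that directly?

A: This is a loss of acetic acid from an acetate. O1 is the carbonyl oxygen on C5, and O9 is the ester oxygen between C5 and C3. C3 bears the hydroxyphenyl ring. C8 stands next to C3 and carries H8 and the ketone carbonyl. O1-H8 forms, and O9-C3 and C8-H8 break. In the products, C3-C8 and C5-O9 are double bonds, C5-O1 is a single bond and O1 carries the former H8.

B: What was the reasoning behind the forecaster's barrier?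

A: The forecaster reasoned that two features should lower the cost of this step. It expected the aryl ring on the benzylic C3 to stabilize the positive charge building there. It reasoned that H8, alpha to the ketone, should be unusually acidic and easier for the acetate carbonyl to remove.

B: And the two lengths?

A: The forecaster expected the benzylic centre to allow O9-C3 to stretch well beyond its ground-state length. It expected H8 to be substantially transferred, since the acetate oxygen would gain charge as the leaving group departs. The forecaster pictured O1-H8 as fairly advanced, with H8 somewhat closer to oxygen.

B: Now the calculation. What stands behind its numbers?

A: The source of both energies and geometries is OrbMol v2, a neural network potential. The potential was trained to match ωB97M-V with def2-TZVPD. Each electronic energy includes a correction from a small network trained on related steps at the potential's target DFT level. Counting starts at the reactant-side minimum, in gas-phase electronic energy.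

B: How high is the step?

A: The step carries a 37.9 kcal/mol barrier; the blind forecast of 36.0 kcal/mol for the barrier lay 1.9 kcal/mol too low. The barrier rests on a single starting conformer.

B: And its balance?

A: The calculation closes the step with an energy of reaction of -2.9 kcal/mol from start to end of the path, with the products together as one complex.

B: What does the transition state look like around the acetate carbon?

A: Wiberg bond orders come from GFN2-xTB. Around C5 the optimised structure shows a C5-O1 bond order of 1.40 at the saddle point and a C5-O9 bond order of 1.48.

B: And between the two carbons that end up doubly bonded?

A: There the structure has a C3-C8 bond order of 1.25.

B: What about the three bonds that form or break?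

A: Their values are an O1-H8 bond order of 0.46, a C8-H8 bond order of 0.35 and an O9-C3 bond order of 0.42.

B: Give me the distances, beginning with the carbon that gives up H8.

A: That bond has a C8-H8 distance of 1.09 Å at the path's reactant end and a C8-H8 distance of 1.41 Å in the transition state.

B: Next, the bond that H8 forms to oxygen?

A: The computed structures have O1-H8 of length 0.99 Å at the product end of the path and an O1-H8 distance of 1.20 Å in the transition structure. The forecast of 1.24 Å for O1-H8 came out 0.04 Å too long.

B: And the bond to the leaving oxygen?

A: Here the computed structures have O9-C3 of length 1.45 Å at the path's start and an O9-C3 distance of 1.86 Å at the transition state. The guess of 2.10 Å for O9-C3 ended up 0.24 Å too long. The electronic energies include no zero-point energy, while a hydrogen moves in this step. A hydrogen bond that is not drawn joins the former H8 to a carbonyl oxygen at the end. The drawing leaves out a hydrogen bond from a hydroxyl hydrogen to O9, present at the end.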